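`C1CC1[N+:9](=[CH2:4])[O-:5].C/[CH:2]=[CH:3]/C(F)(F)F`

Let us look at the board, starting with the left-hand side. N9 carries a cyclopropyl ring, a double bond to the methylene carbon C4 and a single bond to O5, with a formal plus charge on N9 and a formal minus charge on O5. The partner is an alkene with two different ends: C2 bears a methyl group, C3 bears a trifluoromethyl group, and each of them keeps one hydrogen. Written out, the step is `C1CC1[N+:9](=[CH2:4])[O-:5].C/[CH:2]=[CH:3]/C(F)(F)F>>C[C@@H:2]1[CH2:4][N:9](C2CC2)[O:5][C@H:3]1C(F)(F)F`.

The step drawn here, read from left to right, is a 1,3-dipolar cycloaddition of a nitrone to an alkene.

On the right, C4 is bonded to C2 and O5 to C3, so a ring of five atoms has closed, made up of C2, C4, N9, O5 and C3. Two bonds form, C4-C2 and O5-C3. C4-N9 drops to a single bond, and C2-C3 drops to a single bond. The new carbon-oxygen bond lands on the carbon that bears the trifluoromethyl group, and the new carbon-carbon bond on the carbon that bears the methyl group. N9 ends up with three single bonds, to C4, to O5 and to the cyclopropyl ring, and the formal charges are gone. The path we follow runs through the exo transition state, with the methyl group as the reference group.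

Two conventions for the board. Unless the sentence names something else, read every energy as electronic energy at B3LYP-D3(BJ)/def2-SVP in the gas phase and every barrier as measured from the complex of the two partners. By bond order is meant the Wiberg bond order in the IAO basis.

We put a finger on C4 and C2, and on O5 and C3. How far apart do these pairs stand at our opening point on the path, and at what energy? 2% into the stretch of the path in which the bonds change, the electronic energy at B3LYP-D3(BJ)/def2-SVP in the gas phase stands at 7.2 kcal/mol above the complex of the two partners; C4-C2 is 2.78 Å long (bond order 0.06), O5-C3 is 2.55 Å long (0.06).

Where does the transition state lie? 50% of the stretch of the path in which the bonds change lies before the transition state. And how far have the bond changes come there? Judged by how far the bond changes have come at the transition state, 39% on average (under 40% early, over 60% late), the transition state is early; the per cent of the stretch says where it lies on the way, which is another measure. How high does it stand? The climb to that saddle point comes out as a 16.2 kcal/mol barrier in electronic energy above the complex of the two partners at B3LYP-D3(BJ)/def2-SVP in the gas phase. Beside it stands a 19.4 kcal/mol barrier in electronic energy above the complex of the two partners at ωB97M-V/def2-TZVP//B3LYP-D3(BJ)/def2-SVP in the gas phase. The path has a single stage.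

Now the other side of the saddle point, and again C4-C2 and O5-C3. What do these two bonds look like there? 96% into the stretch of the path in which the bonds change, the electronic energy at B3LYP-D3(BJ)/def2-SVP in the gas phase stands at 10.1 kcal/mol below the complex of the two partners; C4-C2 is 1.59 Å long (bond order 0.94), O5-C3 is 1.60 Å long (0.85). At 96% of that stretch the path is not yet at its end: the energy there lies 11.6 kcal/mol above the minimum at the product end of the path. The step comes with a reaction energy that comes to -21.7 kcal/mol in electronic energy between the minima at the two ends of the path at B3LYP-D3(BJ)/def2-SVP in the gas phase.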